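A: Begin with what the forecaster had in hand: the drawn structures, the bonds that change, the level, the medium and the questions asked. It had no number from the calculation, neither an energy nor a length.

B: What is drawn?

A: The reactant is `[C-:5]#[N+:4][c:6]1ccc(-c2cccc(C#N)c2)cc1` and the product `[N:4]#[C:5][c:6]1ccc(-c2cccc(C#N)c2)cc1`. Two benzene rings are joined by a single bond. One ring has a cyano group meta to that link. The other ring has C6 para to the link. C6 carries N4, and N4 is triply bonded to the terminal C5. N4 bears a formal positive charge and C5 a formal negative one. In the product C6 carries C5, and N4 is the terminal atom. C6-N4 breaks and C6-C5 forms.

B: Name the step.

A: The step drawn here, read from left to right, is a rearrangement of an isocyanide to a nitrile.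

B: How did the forecaster picture the motion?

A: The forecaster pictured C5 swinging round to C6 in one concerted motion, through a bridged arrangement. The forecaster reasoned that the cyano unit would keep its triple bond throughout. The main cost should lie in the bridged arrangement and in the partial loss of the bond from the ring to nitrogen before the new bond to carbon is made.

B: And the rings?

A: The forecaster argued that the migrating aryl ring should lend the bridged structure some help through its pi system. The forecaster judged the cyano group on the other ring too remote to do more than add slightly to the barrier. The forecaster concluded with a single figure for the barrier.

B: And the geometry?

A: The forecaster expected a nearly symmetric transition state. C6-C5 and C6-N4 should both be stretched, with little between the two lengths. The forecaster judged the transition state to be central, because it expected an exothermic step and a bridged structure intermediate in geometry.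

B: Now the calculation. How high is the climb?

A: First the convention. Unless something else is named, an energy here is an electronic energy at ωB97M-V/def2-TZVP on geometries from B3LYP-D3(BJ)/def2-SVP in the gas phase, and a barrier is counted from the minimum at the reactant end of the path. The calculation gives a barrier in electronic energy above the minimum at the reactant end of the path at ωB97M-V/def2-TZVP//B3LYP-D3(BJ)/def2-SVP in the gas phase that comes to 37.2 kcal/mol. The blind forecast of 38.0 kcal/mol for the barrier in electronic energy above the minimum at the reactant end of the path at ωB97M-V/def2-TZVP//B3LYP-D3(BJ)/def2-SVP in the gas phase lies 0.8 kcal/mol over the calculated value and counts as a hit.

B: And the balance of the whole step?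

A: The step carries a reaction energy in electronic energy between the minima at the two ends of the path at ωB97M-V/def2-TZVP//B3LYP-D3(BJ)/def2-SVP in the gas phase that comes to -19.7 kcal/mol.

B: Take the breaking bond. What happens to its length?

A: The optimised structures have C6-N4 at 1.38 Å at the reactant end of the path and C6-N4 at 1.78 Å at the transition state. For that bond, the forecast of 1.80 Å for C6-N4 is 0.02 Å longer than the calculated value and counts as a hit.

B: The forming bond?

A: The computed path has C6-C5 at 1.43 Å at the product end of the path and C6-C5 at 1.63 Å at the transition state. The forecast of 1.85 Å for C6-C5 is 0.22 Å longer than the calculated value.

B: Is the saddle point a genuine one, and what moves in it?

A: The optimised structure has a single imaginary frequency of 390i cm-1. Of the stretching of the two forming and breaking bonds in the imaginary mode, C6-N4 makes up 81%. From the other bond's side, of the stretching of the two forming and breaking bonds in the imaginary mode, C6-C5 makes up 19%. Along the path the bonds change in one stage.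

B: What about the electrons?

A: By bond order is meant the Wiberg bond order in the IAO basis, by charge the IAO charge, at B3LYP-D3(BJ)/def2-SVP. At the ring carbon the calculation sets a charge of 0.09 e on C6 at the reactant end of the path beside a charge of 0.10 e on C6 at the transition state. The nitrogen has a charge of -0.10 e on N4 at the reactant end of the path and a charge of -0.17 e on N4 at the transition state. The terminal carbon of the reactant has a charge of -0.07 e on C5 at the reactant end of the path and a charge of -0.06 e on C5 at the transition state.

B: And the two bonds themselves?

A: The saddle point shows a bond order of 0.69 for C6-C5 and a bond order of 0.45 for C6-N4. On the scale from reactant to product, C6-C5 has covered 62% of the way to its product bond order, and C6-N4 has covered 59% of the way to its product bond order. On average the two forming and breaking bonds stand at 61% of their change in bond order.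

B: Where, then, does the transition state stand on the path?

A: The blind forecast that the transition state would be central does not hold: the transition state is late.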